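Which bonds have to be made and broken in `CC[S@:2](=O)[O:1][CH2:5][C:7]#[C:9]c1cccc(C#N)c1>>CC[S:2](=O)(=[O:1])[C:9](c1cccc(C#N)c1)=[C:7]=[CH2:5]`, and what sits at the reacting atoms?

The step drawn here, read from left to right, is a [2,3] rearrangement of a propargyl sulfinate to an allenyl sulfone.

The bond to make is C9-S2, and the bond to break is C5-O1. In the sulfinate, S2 is a stereocentre as drawn and carries an ethyl group, a doubly bonded terminal oxygen and O1. O1 links S2 to C5, a methylene carbon, and C5 is bonded to C7. C7 and C9 are the two carbons of the alkyne, and C9 carries a phenyl ring with a cyano group meta to that attachment. In the sulfone, S2 carries the ethyl group, two doubly bonded oxygens, one of them O1, and C9, and no stereocentre is drawn at S2. O1-S2 is drawn single on the left and double on the right. C7-C5 is also drawn single on the left and double on the right, and C9-C7 is drawn triple on the left and double on the right. The carbons C9, C7 and C5 make up the allene: C9 bears the sulfur and the phenyl ring, C7 carries only its two double bonds, and C5 is the methylene end. At the saddle point the reacting atoms S2, O1, C5, C7 and C9 form a ring of five atoms.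

The barriers told here are electronic energies, all at B3LYP-D3(BJ)/def2-SVP; the zero of every barrier is the reactant at its lowest located minimum; no structure was relaxed in a solvent model: each such model acts on the gas-phase geometries as they are. This step has a barrier of 33.0 kcal/mol in the gas phase and one of 30.6 kcal/mol in a conductor-like polarizable continuum model of acetonitrile, and the shift is -2.4 kcal/mol. Across the 85 steps counted in this class, eight of ten shifts lie from -3.0 kcal/mol to -1.3 kcal/mol, around a median of -1.9 kcal/mol; this step does not belong to those counted and lies within that span. When a further step of the class is taken up, take 1.9 kcal/mol off its barrier in the gas phase to estimate the one in the conductor-like model of acetonitrile, in most cases within 1.1 kcal/mol, the farthest that the span runs from its median; the margin is on the shift alone, not on how true the continuum model is; the margin of this class is larger than half of its median shift (1.1 kcal/mol against 1.9 kcal/mol): in eight of ten counted steps the barrier shifts the same way, by -3.0 kcal/mol at one end and -1.3 kcal/mol at the other, so the class gives the direction and not the size. This step's barrier by the rule is 33.0 kcal/mol less 1.9 kcal/mol, which is 31.1 kcal/mol; the barrier computed in the conductor-like model of acetonitrile is 30.6 kcal/mol; the two lie 0.5 kcal/mol apart, inside the margin; without the 1.9 kcal/mol of the rule the gap is 2.4 kcal/mol.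

How often such an estimate holds was counted on some computed cases of the class; for further cases it may hold less often.

A basis as small as def2-SVP describes oxidised sulfur poorly. This step's gas-phase barrier is better taken from ωB97M-V/def2-TZVP, which on the same geometries gives 27.9 kcal/mol.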